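What does a methoxy group, set against a dimethylcarbamoyl group on the furan ring, do to the barrier of the fragmentation `COc1cc[c:1](-[c:9]2[n:6][o:2][c:4](=O)[o:3]2)o1>>COc1cc[c:1]([N:6]=[C:9]=[O:3])o1.O=[C:4]=[O:2]`? `COc1cc[c:1](-[c:9]2[n:6][o:2][c:4](=O)[o:3]2)o1` carries a methoxy group and `CN(C)C(=O)c1cc[c:1](-[c:9]2[n:6][o:2][c:4](=O)[o:3]2)o1` a dimethylcarbamoyl group, each on the furan carbon joined to the ring oxygen that also holds C1. That carbon gains and loses no bond, and the ring oxygen stands between it and C1. C1-N6 forms, C1-C9 breaks, N6-O2 breaks and C4-O3 breaks.

The forecaster reasoned that N6 would become electron-poor as N6-O2 broke. It reasoned that C1 would act as an internal nucleophile and carry positive charge into the transition state. The forecaster argued that the methoxy oxygen would push electron density through the furan into C1. It expected the amide carbonyl to drain density from that same position. The forecaster concluded that the methoxy member would have the lower barrier. It reasoned that partial charge would keep the sensitivity to the group moderate.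

What follows is electronic energy at ωB97M-V/def2-TZVP on geometries from B3LYP-D3(BJ)/def2-SVP in the gas phase, with each barrier counted from the reactant at its lowest located minimum, wherever nothing else is named. The blind forecast that the methoxy member would have the lower barrier holds: the barrier in electronic energy above the reactant at its lowest located minimum at ωB97M-V/def2-TZVP//B3LYP-D3(BJ)/def2-SVP in the gas phase for the methoxy member, 42.2 kcal/mol, is lower than that for the dimethylcarbamoyl member, 43.9 kcal/mol. On the size of the gap, the blind forecast of 2.5 kcal/mol for the gap by which the methoxy member would lie below the other, both barriers taken in electronic energy above the reactant at its lowest located minimum at ωB97M-V/def2-TZVP//B3LYP-D3(BJ)/def2-SVP in the gas phase, came out 0.8 kcal/mol too large, which counts as a hit. In the calculation, the barrier in electronic energy above the reactant at its lowest located minimum at ωB97M-V/def2-TZVP//B3LYP-D3(BJ)/def2-SVP in the gas phase of the methoxy member lies 1.7 kcal/mol below that of the dimethylcarbamoyl member.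

Next come the two transition states, and with them the scale for how far a bond has come: bond orders are Wiberg bond orders in the IAO basis, at B3LYP-D3(BJ)/def2-SVP. The transition state is central in both members. The bonds at C1 are the place to begin. The methoxy member has a C1-N6 distance of 2.06 Å at the transition state of the methoxy member, and the dimethylcarbamoyl member has a C1-N6 distance of 2.09 Å at the transition state of the dimethylcarbamoyl member. The two members are about the same in the C1-C9 distance, the share of its change in bond order that C1-N6 has made, the share of its change in bond order that C1-C9 has made and the share of its change in bond order that N6-O2 has made, all at the transition state.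

Then comes the bond between nitrogen and oxygen. For N6-O2, N6-O2 at the transition state of the dimethylcarbamoyl member, 1.93 Å, is shorter than that bond at the transition state of the methoxy member, 1.97 Å. The remaining bond is C4-O3. Here C4-O3 at the transition state of the dimethylcarbamoyl member, 2.03 Å, is longer than that bond at the transition state of the methoxy member, 1.86 Å, and the share of its change in bond order that C4-O3 has made at the transition state of the methoxy member, 62%, is smaller than that at the transition state of the dimethylcarbamoyl member, 74%.

Within the methoxy member, at the transition state of the methoxy member, N6-O2 and C4-O3 are about equally far along, and at the transition state of the methoxy member, C4-O3 is further along than C1-N6. Within the dimethylcarbamoyl member, at the transition state of the dimethylcarbamoyl member, N6-O2 is further along than C1-N6, and at the transition state of the dimethylcarbamoyl member, C4-O3 is further along than C1-N6.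

As for where the step ends, the reaction energy in electronic energy between the separate, relaxed molecules of the two sides at ωB97M-V/def2-TZVP//B3LYP-D3(BJ)/def2-SVP in the gas phase for the methoxy member, -38.4 kcal/mol, is higher than that for the dimethylcarbamoyl member, -40.6 kcal/mol.

Does the C4-O3 distance at the transition state go along with the barrier here?

In this pair the lower barrier in electronic energy above the reactant at its lowest located minimum at ωB97M-V/def2-TZVP//B3LYP-D3(BJ)/def2-SVP in the gas phase goes with the shorter C4-O3 distance at the transition state.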